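`CC(C)[N:5]=[N+:4]=[N-:6].C[C:3]1=[CH:9]C1>>CC(C)[N:5]1[N:4]=[N:6][C@@:3]2(C)C[C@@H:9]12`

`N#CC[N:5]=[N+:4]=[N-:6].C[C:3]1=[CH:9]C1>>C[C@:3]12C[C@H:9]1[N:5](CC#N)[N:4]=[N:6]2`

The two reactions shown share their class: either one, taken from left to right as drawn, is a 1,3-dipolar cycloaddition of an azide to an alkene.

The single change between the two structures is the group on N5: an isopropyl group in the isopropyl member, a cyanomethyl group in the cyanomethyl member. The left-hand side of each reaction holds two separate molecules. One is the azide, the unbranched chain N5, N4, N6, with a formal positive charge on N4 and a formal negative charge on N6. The other is methylcyclopropene, a three-membered ring whose double bond joins C3, which bears the methyl group, to C9, which bears one hydrogen; a methylene carbon completes the ring. The right-hand side of each reaction holds one molecule and no formal charges. Two bonds are new there: N5-C9 and N6-C3. They close a five-membered ring of N5, N4, N6, C3 and C9, fused to the three-membered ring along C9-C3. C9-C3 drops to a single bond, and N5-N4 drops to a single bond. No bond between two atoms is lost. On both sides the changed group stands directly on N5, an atom whose bonds change. In the cyanomethyl member a methylene carbon links N5 to the cyano group; in the isopropyl member N5 is bonded to the carbon bearing the two methyl groups.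

Structures are not part of the comparison: reactants and products are the gas-phase ones in both media; lower means more negative or less positive, and a lower member is named only where the two differ by more than 1.0 kcal/mol; what is compared throughout is the electronic reaction energy at B3LYP-D3(BJ)/def2-SVP; a reaction energy is, for both members, the difference between the separate, relaxed molecules of the two sides, left-hand side subtracted from right-hand side.

In the gas phase the reaction energy of the isopropyl member is -51.7 kcal/mol and that of the cyanomethyl member -54.8 kcal/mol; the cyanomethyl member's reaction energy is the lower of the two, by 3.1 kcal/mol.

In a conductor-like polarizable continuum model of toluene the isopropyl member shows a reaction energy of -52.8 kcal/mol, the cyanomethyl member one of -55.4 kcal/mol; the difference comes to 2.6 kcal/mol, and the lower value belongs to the cyanomethyl member.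

The cyanomethyl member's reaction energy less the isopropyl member's equals the energy of an exchange on paper, in which the cyanomethyl member's reaction runs forwards and the isopropyl member's backwards.

As the medium changes, the isopropyl member's reaction energy shifts by -1.1 kcal/mol, the cyanomethyl member's by -0.6 kcal/mol; the difference reads -3.1 kcal/mol in the gas phase and -2.6 kcal/mol in the conductor-like model of toluene and so changes by 0.5 kcal/mol.

In this class, where 837 pairs of 758 reactions are counted, a reaction energy shifts by 0.5 kcal/mol in the median, a difference by 0.3 kcal/mol (sizes only); eight in ten differences change by 0.7 kcal/mol at most; a lower member can be named in the gas phase in 574 pairs: in the conductor-like model of toluene the same member is lower in 541, the other in none, and the call is too close in 33; the pairs counted for the class include this pair.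

If a pair is a new one of this class, take the difference in the conductor-like model of toluene to be its value in the gas phase: within 0.7 kcal/mol of that value eight times out of ten; in 541 of the 574 ranked pairs the lower member stays the same; for a single reaction energy the median shift is 0.5 kcal/mol: above a difference's 0.3 kcal/mol, yet under twice that; the counts compare one setting with the other and give no verdict on the continuum model.

Carried over unchanged, this pair's difference would be off by 0.5 kcal/mol, within the 0.7 kcal/mol allowed; and the cyanomethyl member keeps the lower reaction energy from the gas phase to the conductor-like model of toluene.

How often such an estimate holds was counted on some computed cases of the class; for further cases it may hold less often.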